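`[RhH:1]<-1(<-[C-:2]#[O+])(<-[P](C)(c2ccccc2)C)(<-[CH2:4]=[CH:5]1C(C)(c1c(/C=c2\[nH]c(c(=C)[nH]c2=O)=O)c2c(cccc2)[nH]1)C)<-[C-]#[O+]`

A: The organic partner is an indole whose ring carbon beside the nitrogen carries a quaternary carbon with two methyl groups, and that quaternary carbon bears the alkene C5=C4, held side-on on Rh1.

B: The neighbouring indole carbon carries a methine link to a six-membered ring with two nitrogens, two carbonyls and a methylidene group. Here is the whole step. `[RhH:1]<-1(<-[C-:2]#[O+])(<-[P](C)(c2ccccc2)C)(<-[CH2:4]=[CH:5]1C(C)(c1c(/C=c2\[nH]c(c(=C)[nH]c2=O)=O)c2c(cccc2)[nH]1)C)<-[C-]#[O+]>>[Rh:1]([C@@H:5]([CH3:4])C(C)(C)c1c(c2c(cccc2)[nH]1)/C=c1/c([nH]c(=C)c([nH]1)=O)=O)(<-[C-:2]#[O+])(<-[P](c1ccccc1)(C)C)<-[C-]#[O+]`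

A: The step is a hydride shift from rhodium to the end carbon of a bound alkene.

B: What sits on the metal beside the alkene and H1?

A: At the start Rh1 bears dimethylphenylphosphine and two carbon monoxide ligands.

B: Energies and geometries stem from OrbMol v2, a neural network potential.

A: Which bonds change?

B: By the drawing, C4-H1 forms, and Rh1-H1 and Rh1-C4 break. In the final form, C5 carries Rh1 by a single bond, and C4 is a methyl group.

A: Does the alkene have to turn before H1 can reach C4?

B: At the start the alkene lies across the line from Rh1 to H1, so its turn is part of the climb.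

A: How far has H1 travelled at the saddle point?

B: At the saddle point C4-H1 is 1.57 Å, at the end 1.09 Å, and Rh1-H1 goes from 1.56 Å at the start to 1.63 Å in the transition state.

A: Does Rh1 still hold both alkene carbons there?

B: Rh1-C4 comes to 2.25 Å at the transition state, and Rh1-C5 is 2.16 Å in the transition state.

A: What happens between the alkene carbons?

B: C5-C4 runs from 1.39 Å through 1.42 Å at the transition state to 1.53 Å.

A: What angles frame the moving hydrogen?

B: The angle C5-Rh1-H1 measures 76° at the saddle point, and at the transition state the angle Rh1-H1-C4 comes to 90°.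

A: Does the carbonyl ligand at C2 respond?

B: At the start Rh1-C2 is 1.92 Å, at the saddle point 1.96 Å.

A: OrbMol v2 imitates ωB97M-V/def2-TZVPD; a small network taught at this level on similar steps corrected the electronic energies.

B: Zero-point energy is not part of the electronic energies, while a hydrogen moves in this step.

A: Energies are gas-phase electronic energy, counted from the starting minimum.

B: The step passes through a saddle point 15.8 kcal/mol above the start.

A: The barrier belongs to one starting conformer.

B: Forms with the ligands rearranged were not computed.

A: Counted from the start, the final form is 2.8 kcal/mol lower, and this step carries a return barrier of 18.6 kcal/mol.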